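What has to happen in `COc1ccc(/[N:9]=[C:6](\C)[O:2][C:7](C)=O)cc1>>COc1ccc([N:9]([C:6](C)=[O:2])[C:7](C)=O)cc1`, and how high is its barrier?

The step drawn here, read from left to right, is a Mumm rearrangement.

Start with the bonds that have to be made and broken. N9-C7 forms and O2-C7 breaks. In the same step, C6-O2 rises to a double bond and C6-N9 drops to a single bond.

Now take the reactant piece by piece. N9 carries a benzene ring and is doubly bonded to C6, and it holds no hydrogen. That six-membered ring bears a methoxy group on the carbon opposite the one joined to N9, and neither the ring nor the methoxy group has any bond that changes. C6 has three neighbours: N9, O2 and a methyl group. O2 is singly bonded to C6 and to C7, and it bridges these two carbons. C7 carries a methyl group and a carbonyl oxygen of its own, so the fragment on O2 is an acetyl group. That carbonyl oxygen stays doubly bonded to C7 on both sides of the arrow, and the methyl groups on C6 and C7 stay in place as well.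

O2 and N9 are both bonded to C6, so the acetyl group passes between two atoms that share a neighbour. Both structures are neutral and carry no formal charges, and they are isomers of each other.

In the product, an imide, N9 bears three single bonds: to the benzene ring, to C6 and to C7. O2 is now the carbonyl oxygen of C6, which leaves two acetyl groups on N9.

Barriers from the reactant at its lowest located minimum, in electronic energy, in the gas phase, on geometries optimised at B3LYP-D3(BJ)/def2-SVP.

Between B3LYP-D3(BJ)/def2-SVP and B3LYP-D3(BJ)/def2-TZVP this step's barrier moves by +0.1 kcal/mol: from 17.3 kcal/mol to 17.4 kcal/mol.

For that change the class's median is 0.0 kcal/mol over 39 steps computed alike; eight of ten lie between -0.5 kcal/mol and +0.5 kcal/mol; this step lies inside that span.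

A small median move, 0.0 kcal/mol: on a next step of this class computed alike allow for 0.5 kcal/mol around the barrier at B3LYP-D3(BJ)/def2-SVP with the median added: so near the sum came to the barrier at B3LYP-D3(BJ)/def2-TZVP in eight of ten or more of these steps.

For this step too the sum came within the allowance: 17.3 kcal/mol, 0.1 kcal/mol from its barrier at B3LYP-D3(BJ)/def2-TZVP.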